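`CC(=O)[CH:8]=[N+:3]=[N-:5].C[C:9]#[C:6]c1cccnc1`

Two new bonds have to be made, C8-C6 and N5-C9, in the reaction `CC(=O)[CH:8]=[N+:3]=[N-:5].C[C:9]#[C:6]c1cccnc1>>CC(=O)[C@@H:8]1[N:3]=[N:5][C:9](C)=[C:6]1c1cccnc1`. The step drawn here, read from left to right, is a 1,3-dipolar cycloaddition of a diazo compound to an alkyne. Take the left side of the drawing atom by atom. In the diazo compound `CC(=O)[CH:8]=[N+:3]=[N-:5]`, C8 carries one hydrogen and the carbonyl group of the acetyl unit, and a chain runs from C8 through N3 to the end nitrogen N5. In the alkyne `C[C:9]#[C:6]c1cccnc1`, C9 carries a methyl group, C6 carries the pyridine ring, and the two carbons share a triple bond. The labels tell me how the two molecules are joined: C8 goes to C6, the carbon with the pyridine ring, and N5 goes to C9, the carbon with the methyl group. Nothing has to come off: every atom on the left turns up on the right. In the product `CC(=O)[C@@H:8]1[N:3]=[N:5][C:9](C)=[C:6]1c1cccnc1`, the five atoms C8, N3, N5, C9 and C6 form a ring. C8-N3 drops to a single bond and C6-C9 drops to a double bond. C8 now holds its hydrogen, the carbonyl group, N3 and C6.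

What I want from the calculation is the height of the climb and the way the two bonds are made. For the numbers, the level is B3LYP-D3(BJ)/def2-SVP in the gas phase, the energies are given in electronic energy and a barrier is counted from the complex of the two partners, unless something else is named. Charges are IAO charges and bond orders are Wiberg bond orders in the IAO basis.

The atoms to watch are C8 and C6 on one side and N5 and C9 on the other. Once 2% of the stretch of the path in which the bonds change lies behind, the electronic energy at B3LYP-D3(BJ)/def2-SVP in the gas phase has come to 15.8 kcal/mol above the complex of the two partners; C8-C6 measures 2.65 Å (bond order 0.05), N5-C9 measures 2.50 Å (0.07).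

Where on the path does the transition state lie? The transition state comes at 35% of the stretch of the path in which the bonds change. There the reacting atoms form a ring of five atoms, and the carbonyl group on C8 is s-trans, its oxygen on the side of its bond to C8 away from the double bond C8-N3. Again the pairs to read are C8 with C6 and N5 with C9. Once 35% of the stretch of the path in which the bonds change lies behind, the electronic energy at B3LYP-D3(BJ)/def2-SVP in the gas phase has come to 24.7 kcal/mol above the complex of the two partners; C8-C6 measures 2.31 Å (bond order 0.27), N5-C9 measures 2.14 Å (0.33).

For the climb, the calculation gives a barrier that comes to 24.7 kcal/mol in electronic energy above the complex of the two partners at B3LYP-D3(BJ)/def2-SVP in the gas phase. Right beside it stands a barrier that comes to 26.6 kcal/mol in electronic energy above the complex of the two partners at ωB97M-V/def2-TZVP//B3LYP-D3(BJ)/def2-SVP in the gas phase.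

Which of the two new bonds has come further at the transition state? At the transition state, N5-C9 and C8-C6 are about equally far along. And how far have the two bonds come there? The two forming bonds have made 28% of their change in bond order at the transition state, on average: by that measure (under 40% early, over 60% late) it is early; where it lies on the way, in per cent of the stretch, is another measure.

Do C8-C6 and N5-C9 change together along the path, or one after the other? Along the path N5-C9 and C8-C6 change together. The path runs in one stage. Take each bond on its own. C8-C6 has made half of its change by 52% of the stretch of the path in which the bonds change, and N5-C9 has made half of its change by 51% of that stretch.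

For the rest, from the point at 35% of the stretch of the path in which the bonds change, the energy has 62.7 kcal/mol yet to fall to the minimum at the product end of the path. The step has a reaction energy that comes to -38.0 kcal/mol in electronic energy between the minima at the two ends of the path at B3LYP-D3(BJ)/def2-SVP in the gas phase.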